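The bonds that have to be made and broken in `COC(=O)[CH2:1][C:5]1([N+:8](=[O:7])[O-:3])CCC1>>COC(=O)[CH:1]=[C:5]1CCC1.[N:8](=[O:7])[OH:3]` are H1-O3, H1-C1 and C5-N8. The step drawn here, read from left to right, is a five-centre loss of nitrous acid from a nitroalkane.

The left side holds one molecule, a methyl ester that carries a four-membered carbon ring, and that ring bears a nitro group. C1 is the methylene carbon joined to the ester carbonyl, and H1 is one of its two hydrogens. C5 is the ring carbon that carries the nitro group, and it bears no hydrogen. N8 is the nitrogen of that group, drawn with a formal positive charge, and O3 is the oxygen drawn with a formal negative charge. H1 and N8 therefore stand on neighbouring carbons, C1 and C5.

The right side holds two neutral molecules. One is an unsaturated methyl ester, and the other is nitrous acid. In the ester, C1-C5 rises to a double bond with one end in the ring, and C1 has one hydrogen and the ester group. That new double bond is conjugated with the ester carbonyl as drawn. In nitrous acid, H1-O3 is the new bond and the formal charges are gone. H1-C1 is lost from the carbon skeleton, and C5-N8 breaks to release the nitrogen with both of its oxygens.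

The class is one in which one molecule becomes two; a reaction energy here is the product side's energy less the reactant side's, taken between the separate, relaxed molecules of the two sides; everything here is at B3LYP-D3(BJ)/def2-SVP in the gas phase, the geometries and harmonic frequencies too. The correction of this step is -4.4 kcal/mol: its reaction energy is 25.6 kcal/mol in electronic energy and 21.2 kcal/mol with zero-point energy. Splitting one molecule into two turns some vibrations into free motion; each vibration holds zero-point energy even at absolute zero, and the product side carries less of that energy: the shortfall is the correction. Taking every class together, over 8,900 computed steps in which one molecule becomes two, none larger than 27 non-hydrogen atoms, the middle one of the corrections is -3.7 kcal/mol; four in five stay between -5.0 kcal/mol and -2.4 kcal/mol; where no class is known, the rule by the count of molecules serves: take 3.7 kcal/mol off the electronic reaction energy and keep a margin of 1.3 kcal/mol. Taken by itself, this class has 94 counted steps with a median correction of -4.4 kcal/mol, and -4.7 kcal/mol to -3.8 kcal/mol holds four in five; this step's own correction lies inside that range. For a further step of the class: take 4.4 kcal/mol off its electronic reaction energy to obtain the one with zero-point energy; margin 0.6 kcal/mol (how far that range reaches from its median: at least four in five of the counted steps stay within that margin); such a margin covers the correction alone and says nothing of how accurate either reaction energy is. This step by the count of molecules: 21.9 kcal/mol, against 21.2 kcal/mol from the calculation, a gap of 0.7 kcal/mol, inside the count's margin of 1.3 kcal/mol. With the class's median, 25.6 kcal/mol less 4.4 kcal/mol, the estimate for this step, 21.2 kcal/mol, meets the computed value to the tenth; of the two the class's rule lands nearer.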